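Student: How high is the barrier in this step, and where does the transition state lie on the way across? `C/[C:3]([CH3:9])=[CH:1]/[CH-:2][N+:4]#[C:5]c1ccncc1>>C[C:3](=[CH2:9])/[CH:1]=[CH:2]\[N:4]=[CH:5]\c1ccncc1`

Tutor: Let us begin with the bonds that have to be made and broken. H9-C5 forms and H9-C9 breaks. H9 leaves C9, a carbon of one of the two methyl groups on C3, and arrives on C5, the carbon that carries the pyridine ring. For all the talk of bonds and charges here, the charges are IAO charges and the bond orders are of Wiberg's kind, in the IAO basis.

Now read the left side along its chain. C9 is joined to C3, C3 to C1 by a double bond, C1 to C2, C2 to N4, and N4 to C5 by a triple bond. C2 bears the formal negative charge and N4 the formal positive one. C5 carries no hydrogen on the left side, and C9 carries three. Counting from C9 to C5 along this chain gives six atoms. The step drawn here, read from left to right, is a [1,6] shift of hydrogen from a methyl group, cis to the dipole on the far carbon of the vinyl group, to the nitrile carbon of a C-vinyl nitrile ylide, giving a 2-azatriene.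

On the right side, C9-C3 rises to a double bond, C1-C2 rises to a double bond, C3-C1 drops to a single bond, and N4-C5 drops to a double bond. C1 and C2 each carry one hydrogen on both sides. The other methyl group on C3 and the pyridine ring are drawn alike on both sides.

Now for the energies: unless the sentence names something else, read every energy as electronic energy at B3LYP-D3(BJ)/def2-SVP in the gas phase and every barrier as measured from the minimum at the reactant end of the path.

The atom to watch along the path is H9, between C9 and C5. 23% into the stretch of the path in which the bonds change, the electronic energy at B3LYP-D3(BJ)/def2-SVP in the gas phase stands at 6.5 kcal/mol above the minimum at the reactant end of the path; H9-C5 is 1.90 Å long (bond order 0.09), H9-C9 is 1.12 Å long (0.86).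

Where does the transition state lie? 59% of the stretch of the path in which the bonds change lies before the transition state. How far have H9-C5 and H9-C9 changed there? The two forming and breaking bonds have made 42% of their change in bond order at the transition state, on average: by that measure (under 40% early, over 60% late) it is central; where it lies on the way, in per cent of the stretch, is another measure. The path runs in one stage.

How high is that transition state? The calculation finds a barrier that comes to 11.0 kcal/mol above the minimum at the reactant end of the path, in electronic energy at B3LYP-D3(BJ)/def2-SVP in the gas phase. Beside it stands a barrier that comes to 13.0 kcal/mol above the minimum at the reactant end of the path, in electronic energy at ωB97M-V/def2-TZVP//B3LYP-D3(BJ)/def2-SVP in the gas phase.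

Beyond the transition state, look at H9 once more, with C5 and C9 on either side of it. 75% into the stretch of the path in which the bonds change, the electronic energy at B3LYP-D3(BJ)/def2-SVP in the gas phase stands at 3.3 kcal/mol above the minimum at the reactant end of the path; H9-C5 is 1.15 Å long (bond order 0.75), H9-C9 is 1.64 Å long (0.17).

At 75% of that stretch the path is not yet at its end: the energy there lies 21.4 kcal/mol above the minimum at the product end of the path. The calculation gives a reaction energy of -18.1 kcal/mol between the minima at the two ends of the path, in electronic energy at B3LYP-D3(BJ)/def2-SVP in the gas phase.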